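Begin at the reactant end of the path, before any bond has started to change. Two molecules stand there, and the reaction as drawn is `[CH3:9][OH:6].FC(F)[C:7](C1OCCO1)=[O:4]>>[CH2:9]=[O:6].FC(F)[C@H:7](C1OCCO1)[OH:4]`. The step drawn here, read from left to right, is an uncatalysed transfer of two hydrogens from an alcohol to a carbonyl group.

What is the alcohol? It is methanol, `[CH3:9][OH:6]`. Its carbon, C9, carries H9 and two other hydrogens, and its oxygen, O6, carries H6. And the carbonyl partner? It is the ketone `[O:4]=[C:7](C(F)F)C1OCCO1`, with its carbonyl group between C7 and O4.

What does C7 bear besides O4? Two carbon groups, and as drawn it carries no hydrogen. One group is a difluoromethyl group, a carbon with two fluorines and one hydrogen. The other is a dioxolane ring, joined to C7 through the ring carbon that stands between the two ring oxygens. Count that ring and you find five members: two oxygens and three carbons. So each of the two carbons next to C7 carries two atoms that are neither carbon nor hydrogen: fluorines on one, oxygens on the other. C9, by contrast, bears hydrogens and O6 alone.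

Now, which bonds have to change? Follow the two hydrogens. H9 starts on C9 and ends on C7: H9-C9 breaks and H9-C7 forms. H6 starts on O6 and ends on O4: O6-H6 breaks and H6-O4 forms. That makes two bonds that form and two that break. What happens between the heavy atoms? C9-O6 rises to a double bond, and C7-O4 drops to a single bond.

What do you have at the product end? On one side stands formaldehyde, `[CH2:9]=[O:6]`, with C9 doubly bonded to O6. On the other stands the secondary alcohol `[OH:4][C@H:7](C(F)F)C1OCCO1`. Its C7 now carries the former H9 and O4, and O4 carries the former H6. The difluoromethyl group and the dioxolane ring are still attached to C7, and neither group has a bond among the four that form or break. With its four different substituents, C7 is a stereocentre, and the product is drawn with one defined configuration there.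

At B3LYP-D3(BJ)/def2-SVP in the gas phase: electronic energies, counted from the complex of the two partners; a bond's progress is the share made of its change in Wiberg bond order between the path's two ends. This step's barrier is 25.5 kcal/mol and its reaction energy -4.2 kcal/mol. The saddle point in numbers: H9-C7 1.33 Å (bond order 0.47), H6-O4 1.24 Å (bond order 0.39), H9-C9 1.35 Å (bond order 0.45) and O6-H6 1.15 Å (bond order 0.48). The 125 steps of its class, computed alike, have a median of 51% for how far the four forming and breaking bonds have come at the saddle point, and eight of ten lie between 48% and 53%; here it is 50% on the mean: this step lies inside that span. Cut in two at their median reaction energy, +6.0 kcal/mol, these steps part so: the less uphill half has its saddle points at a median of 50%, the other half at 52%: in this class the bonds have come less far at the saddle points of the less uphill steps; this step is of the less uphill half. Its class beside two others computed alike, in the order of their median reaction energies; each gives that median and the median of how far the bonds have come at the saddle points: a 1,5-electrocyclisation of a C-vinyl nitrile ylide, 65 steps: -42.9 kcal/mol, 25%; a Diels-Alder reaction of a 2-pyrone with an alkyne, 234 steps: -32.0 kcal/mol, 33%; this step's class, 125 steps: +6.0 kcal/mol, 51%. Within 3 points of the median of this step's class: there lie eight of ten or more of its steps, and so much a next step of the class has to allow for; less far the less uphill that next step is.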